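`c1ccc([C:5]#[N+:9][S-:3])cc1.CO/[CH:2]=[CH:1]/C`

I start with the groups on the reacting atoms. A phenyl ring sits on C5. C5 is triple-bonded to N9, and N9 carries S3, with a formal plus on N9 and a formal minus on S3. On the other partner, a methoxy group sits on C2 and a methyl group on C1. Now the whole step as drawn: `c1ccc([C:5]#[N+:9][S-:3])cc1.CO/[CH:2]=[CH:1]/C>>CO[C@H:2]1[S:3][N:9]=[C:5](c2ccccc2)[C@@H:1]1C`. Two bonds form, C5-C1 and S3-C2. C1-C2 drops to a single bond, and C5-N9 drops to a double bond. The product has a five-membered ring. The step drawn here, read from left to right, is a 1,3-dipolar cycloaddition of a nitrile sulfide to an alkene.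

What should the climb cost? The forecaster judged the dipole to be weakly bound and high in energy. It reasoned that the methoxy group made the alkene rich in electrons. Such an alkene should suit the low-lying empty orbital of the dipole. The barrier should then come out under those of more stabilised dipoles.

And what should the step release? Two new sigma bonds should replace one carbon-carbon pi bond and the weak pi character of the dipole. The forecaster reasoned that the loss of charge separation would add further driving force. The instability of the dipole should add to the gain.

Now I need numbers. What follows is electronic energy at ωB97M-V/def2-TZVP on geometries from B3LYP-D3(BJ)/def2-SVP in the gas phase, with each barrier counted from the separated molecules, wherever nothing else is named. I go to the saddle point. The calculation gives a 9.8 kcal/mol barrier in electronic energy above the separated molecules at ωB97M-V/def2-TZVP//B3LYP-D3(BJ)/def2-SVP in the gas phase. The blind forecast of 10.0 kcal/mol for the barrier in electronic energy above the separated molecules at ωB97M-V/def2-TZVP//B3LYP-D3(BJ)/def2-SVP in the gas phase lies 0.2 kcal/mol over the calculated value and counts as a hit.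

I keep the structures and change the level. Level after level on the same structures (the saddle point and the minima on both sides, from B3LYP-D3(BJ)/def2-SVP), the barrier in electronic energy above the separated molecules in the gas phase reads 4.3 kcal/mol at B3LYP-D3(BJ)/def2-SVP, 14.0 kcal/mol at B3LYP/6-31G(d), 4.2 kcal/mol at PBE0-D3(BJ)/def2-SVP and 9.8 kcal/mol at ωB97M-V/def2-TZVP. I set two of these against the level that made the geometries. Going from B3LYP-D3(BJ)/def2-SVP to B3LYP/6-31G(d)//B3LYP-D3(BJ)/def2-SVP, in electronic energy in the gas phase, raises the barrier, counted from the separated molecules, by 9.7 kcal/mol. Now the second pair. Going from B3LYP-D3(BJ)/def2-SVP to PBE0-D3(BJ)/def2-SVP//B3LYP-D3(BJ)/def2-SVP, in electronic energy in the gas phase, moves the barrier, counted from the separated molecules, by 0.1 kcal/mol: the two values count as about the same.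

Where does the step lead? The path ends with a reaction energy that comes to -44.4 kcal/mol in electronic energy between the minima at the two ends of the path at ωB97M-V/def2-TZVP//B3LYP-D3(BJ)/def2-SVP in the gas phase. Beside it stands a reaction energy that comes to -33.9 kcal/mol in electronic energy between the minima at the two ends of the path at B3LYP-D3(BJ)/def2-SVP in the gas phase. I also write down a reaction energy that comes to -50.9 kcal/mol in electronic energy between the separate, relaxed molecules of the two sides at ωB97M-V/def2-TZVP//B3LYP-D3(BJ)/def2-SVP in the gas phase. The blind forecast of -52.0 kcal/mol for the reaction energy in electronic energy between the separate, relaxed molecules of the two sides at ωB97M-V/def2-TZVP//B3LYP-D3(BJ)/def2-SVP in the gas phase lies 1.1 kcal/mol under the calculated value and counts as a hit.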